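I start with the drawing: `CO[C:4]1=[N:7][C@H:6](c2cc(F)cc(F)c2)[CH2:8]1>>CO[C:4](/[N:7]=[CH:6]/c1cc(F)cc(F)c1)=[CH2:8]`. A methoxy group sits on C4. C4 is doubly bonded to N7 in the reactant. C6 carries one hydrogen and a phenyl ring with two fluorines, and it is a stereocentre as drawn. C8 is a methylene between C6 and C4. The ring of the reactant has four atoms: C4, N7, C6 and C8.

The step drawn here, read from left to right, is a four-electron ring opening of a 1-azetine.

I commit to the bookkeeping now. C8-C6 breaks. C8-C4 rises to a double bond. N7-C6 rises to a double bond. C4-N7 drops to a single bond. The product is an open chain. I see a methylene end on C8, the methoxy group still on C4, and the fluorinated ring still on C6, which now holds one hydrogen and a double bond to N7.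

The saddle point and the minima on both sides were optimised at B3LYP-D3(BJ)/def2-SVP. I treat B3LYP/def2-SVP and M06-2X/def2-TZVP as single points on those geometries. Three questions are open. What does going to each other level do to the barrier? How high is the barrier at each level? What separates the two sides in energy?

I fix the convention before any energy. Barriers are counted from the reactant at its lowest located minimum; unless something else is named they are given in electronic energy, in the gas phase, at B3LYP-D3(BJ)/def2-SVP.

Shifts come first, one level at a time. I begin with the dispersion term. At B3LYP-D3(BJ)/def2-SVP, in electronic energy, the D3(BJ) dispersion term moves the barrier, counted from the reactant at its lowest located minimum, by 0.1 kcal/mol, which counts as about the same. Now I take the other functional and basis set. Set against B3LYP-D3(BJ)/def2-SVP, M06-2X/def2-TZVP//B3LYP-D3(BJ)/def2-SVP raises the barrier, counted from the reactant at its lowest located minimum, by 4.7 kcal/mol, both in electronic energy in the gas phase.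

Next I write down the barriers themselves, in the same order. With the saddle point and the minima on both sides kept as optimised at B3LYP-D3(BJ)/def2-SVP, the barrier in electronic energy above the reactant at its lowest located minimum in the gas phase comes to 29.5 kcal/mol at B3LYP-D3(BJ)/def2-SVP, 29.4 kcal/mol at B3LYP/def2-SVP and 34.1 kcal/mol at M06-2X/def2-TZVP.

That leaves the two ends of the step. For the geometry's own level, the calculation has a reaction energy of -5.1 kcal/mol in electronic energy between the separate, relaxed molecules of the two sides at B3LYP-D3(BJ)/def2-SVP in the gas phase. Next I note a reaction energy of -5.7 kcal/mol in electronic energy between the separate, relaxed molecules of the two sides at B3LYP/def2-SVP//B3LYP-D3(BJ)/def2-SVP in the gas phase. I close the list with a reaction energy of -0.7 kcal/mol in electronic energy between the separate, relaxed molecules of the two sides at M06-2X/def2-TZVP//B3LYP-D3(BJ)/def2-SVP in the gas phase.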